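I start with what is drawn. The reactant is `[H]/N=C1/C[C:1](=O)[N:5]1/[CH:7]=[N:8]/[H]`. It holds a ring of four atoms as drawn. N5 is a member of that ring. On one side N5 is bonded to C1, the carbonyl carbon. On the other side it is bonded to the ring carbon that bears the exocyclic imine group. Outside the ring, N5 carries a formimidoyl arm: C7, with one hydrogen, doubly bonded to N8, which bears one hydrogen of its own.

Now the product, `[H]/N=C1/C[C:1](=O)[NH:8][CH:7]=[N:5]1`. This ring has six atoms as drawn. C1 is still a carbonyl carbon, still next to the methylene group. Its nitrogen neighbour is now N8. I list the changes. N8-C1 forms. C1-N5 breaks. C7-N5 rises to a double bond. N8-C7 drops to a single bond. So the acyl carbon moves from one nitrogen of the arm to the other, and C7 and N8 are taken into the ring.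

What does the saddle point look like? The reacting atoms C1, N5, C7 and N8 form a ring of four atoms there. I commit to that and move on.

What is open? How high is the barrier for this acyl shift? What does each level give for it, when the structures are kept? I need a convention before any energy. Here it is: the level is B3LYP-D3(BJ)/def2-SVP in the gas phase and the energies are given in electronic energy, unless something else is named; a barrier is counted from the minimum at the reactant end of the path.

I take the geometry's own level as my reference. The climb comes out as a barrier in electronic energy above the minimum at the reactant end of the path at B3LYP-D3(BJ)/def2-SVP in the gas phase that comes to 48.2 kcal/mol. For the other end of the path the calculation finds a reaction energy of -26.5 kcal/mol in electronic energy between the minima at the two ends of the path at B3LYP-D3(BJ)/def2-SVP in the gas phase.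

Next, the same name without the dispersion term. A single point yields a barrier in electronic energy above the minimum at the reactant end of the path at B3LYP/def2-SVP//B3LYP-D3(BJ)/def2-SVP in the gas phase that comes to 49.2 kcal/mol. Beside it stands a reaction energy of -25.4 kcal/mol in electronic energy between the minima at the two ends of the path at B3LYP/def2-SVP//B3LYP-D3(BJ)/def2-SVP in the gas phase.

Then the next name on my list. I get a barrier in electronic energy above the minimum at the reactant end of the path at M06-2X/def2-TZVP//B3LYP-D3(BJ)/def2-SVP in the gas phase that comes to 49.4 kcal/mol. As for the shift, in electronic energy in the gas phase, the change from B3LYP-D3(BJ)/def2-SVP to M06-2X/def2-TZVP//B3LYP-D3(BJ)/def2-SVP raises the barrier, counted from the minimum at the reactant end of the path, by 1.2 kcal/mol. The product side comes with a reaction energy of -26.4 kcal/mol in electronic energy between the minima at the two ends of the path at M06-2X/def2-TZVP//B3LYP-D3(BJ)/def2-SVP in the gas phase.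

One level remains. Its single points return a barrier in electronic energy above the minimum at the reactant end of the path at ωB97M-V/def2-TZVP//B3LYP-D3(BJ)/def2-SVP in the gas phase that comes to 47.6 kcal/mol. The two ends of the path are separated by a reaction energy of -25.5 kcal/mol in electronic energy between the minima at the two ends of the path at ωB97M-V/def2-TZVP//B3LYP-D3(BJ)/def2-SVP in the gas phase. Against my reference, in electronic energy in the gas phase, the change from B3LYP-D3(BJ)/def2-SVP to ωB97M-V/def2-TZVP//B3LYP-D3(BJ)/def2-SVP moves the barrier, counted from the minimum at the reactant end of the path, by 0.6 kcal/mol, which counts as about the same.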